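In `Clc1cccc(/[CH:9]=[CH:3]/[CH2:7][O:2][C:6]#[N:8])c1>>Clc1cccc([C@@H:9]([N:8]=[C:6]=[O:2])[CH:3]=[CH2:7])c1`, the bond to be made is N8-C9 and the bond to be broken is O2-C7. The step drawn here, read from left to right, is a [3,3]-sigmatropic rearrangement of an allylic cyanate or thiocyanate to an isocyanate or isothiocyanate. The reactant `[N:8]#[C:6][O:2][CH2:7]/[CH:3]=[CH:9]/c1cccc(Cl)c1` is an allylic cyanate: O2 links C6, the carbon of the cyano group, to the methylene carbon C7, and C7 is joined to C3, which has a double bond to C9. C9 bears one hydrogen and a phenyl ring with chlorine meta to C9, C3 bears one hydrogen, and N8 is a terminal atom, triply bonded to C6. The product `[CH2:7]=[CH:3][C@H:9]([N:8]=[C:6]=[O:2])c1cccc(Cl)c1` is an allylic isocyanate, with N8 bonded to C9 and O2 as the terminal atom. The triple bond N8-C6 becomes a double bond, and C6-O2 rises to a double bond. C3-C9 drops to a single bond and C7-C3 rises to a double bond, which makes C7 a methylene end. C9 in the product carries four different groups: hydrogen, the chlorophenyl ring, N8 and C3. It is drawn as one stereocentre. At the saddle point the reacting atoms form a ring of six atoms. All barriers rest on electronic energies from B3LYP-D3(BJ)/def2-SVP; a barrier is counted from the reactant at its lowest located minimum; no structure was relaxed in a solvent model: each such model acts on the gas-phase geometries as they are. For this step the calculation gives a barrier of 11.6 kcal/mol in a conductor-like polarizable continuum model of acetonitrile and of 11.3 kcal/mol in the SMD (solvation model based on density) continuum model of acetonitrile, a shift of -0.3 kcal/mol with the change of model. With 384 steps of this class counted, the shift of the barrier has -0.7 kcal/mol as its median and -1.3 kcal/mol to -0.3 kcal/mol as the span of eight in ten; this step is one of the counted; it lies at the upper edge of that span. When a further step of the class is taken up, the barrier in the conductor-like model of acetonitrile less 0.7 kcal/mol serves as the estimate of the one in the SMD model of acetonitrile, the margin being 0.6 kcal/mol (so far does the span reach from its median); the margin is on the shift alone, not on how true either model is; more than half of the median shift is margin here (0.6 kcal/mol of 0.7 kcal/mol): the direction carries to a further step, the size much less so. On the present step 11.6 kcal/mol less 0.7 kcal/mol comes out at 10.9 kcal/mol, while the SMD model of acetonitrile gives 11.3 kcal/mol, a distance of 0.4 kcal/mol, inside the margin; with nothing taken off the gap would be 0.3 kcal/mol: on this step the rule does worse than leaving the barrier as it is.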